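Question: for the step `C[C:6](/[CH:9]=[CH:3]/c1ccc(C(F)(F)F)cc1)=[N+:1]=[N-:7]>>C[C:6]1=[CH:9][C@@H:3](c2ccc(C(F)(F)F)cc2)[N:7]=[N:1]1`, what barrier does each of three levels of theory give, and what does each level give for the reaction energy?

The bond to be made is C3-N7, and the drawing shows no bond that breaks. N7 is the terminal nitrogen of the diazo group, and it carries a formal negative charge; N1, next to it, carries a formal positive charge. C6 holds the methyl group and is joined to N1. C3 is the far end of the vinyl group and holds the aryl ring, which bears the trifluoromethyl group para to C3. The chain N7, N1, C6, C9, C3 has two free ends, so joining them closes a ring. On the way to the product, C3-C9 and C6-N1 each drop to a single bond and C9-C6 rises to a double bond. The formal charges are gone from the product, which holds a five-membered ring.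

As drawn, from left to right, this step is a 1,5-electrocyclisation of a vinyldiazo compound to a 3H-pyrazole.

The saddle point and the minima on both sides were optimised at B3LYP-D3(BJ)/def2-SVP. The two other levels, M06-2X/def2-TZVP and ωB97M-V/def2-TZVP, are single points on those structures. Three questions are open. What does going to each of these two levels do to the barrier? How high is the barrier at each level? Where does the product minimum lie relative to the reactant minimum?

Before any energy, the convention: unless something else is named, an energy here is an electronic energy at B3LYP-D3(BJ)/def2-SVP in the gas phase and a barrier is counted from the minimum at the reactant end of the path.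

The shifts come first, one level at a time. With B3LYP-D3(BJ)/def2-SVP as the reference, M06-2X/def2-TZVP//B3LYP-D3(BJ)/def2-SVP gives a barrier, counted from the minimum at the reactant end of the path, that is 3.5 kcal/mol higher, in electronic energy in the gas phase. For the second single-point level, with B3LYP-D3(BJ)/def2-SVP as the reference, ωB97M-V/def2-TZVP//B3LYP-D3(BJ)/def2-SVP moves the barrier, counted from the minimum at the reactant end of the path, by no more than 0.3 kcal/mol, in electronic energy in the gas phase: the two values count as about the same.

Now the barriers themselves, for the formation of C3-N7. One set of structures, the saddle point and the minima on both sides as optimised at B3LYP-D3(BJ)/def2-SVP, gives a barrier in electronic energy above the minimum at the reactant end of the path in the gas phase of 22.3 kcal/mol at B3LYP-D3(BJ)/def2-SVP, 25.8 kcal/mol at M06-2X/def2-TZVP and 22.6 kcal/mol at ωB97M-V/def2-TZVP.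

The two ends of the path remain, the open-chain diazo compound and the five-membered ring. The calculation assigns the step a -1.9 kcal/mol reaction energy at B3LYP-D3(BJ)/def2-SVP in the gas phase, in electronic energy, between the minima at the two ends of the path. Next comes a -7.4 kcal/mol reaction energy at M06-2X/def2-TZVP//B3LYP-D3(BJ)/def2-SVP in the gas phase, in electronic energy, between the minima at the two ends of the path. The third entry is a -12.3 kcal/mol reaction energy at ωB97M-V/def2-TZVP//B3LYP-D3(BJ)/def2-SVP in the gas phase, in electronic energy, between the minima at the two ends of the path.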